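`C/[CH:6]=[CH:3]\CO.N#Cc1ccc([C:10](=[O:2])[O:5][OH:1])cc1`

We start with the alkene end of the board. C6 bears a methyl group and C3 a hydroxymethyl group, and each of the two carries one hydrogen. On the other molecule, O1 holds H1 and is bonded to O5; O5 sits on C10, which also carries the carbonyl oxygen O2, and C10 stands on a benzene ring with a cyano group opposite it. Written out, the step is `C/[CH:6]=[CH:3]\CO.N#Cc1ccc([C:10](=[O:2])[O:5][OH:1])cc1>>C[C@H:6]1[C@@H:3](CO)[O:1]1.N#Cc1ccc([C:10]([OH:2])=[O:5])cc1`. The step drawn here, read from left to right, is an epoxidation of an alkene by a peracid (the Prilezhaev reaction).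

Reading the two sides, we see that C6-O1 and C3-O1 form and O1-O5 breaks. H1 changes partners: O1-H1 breaks and H1-O2 forms. C6-C3 drops to a single bond, C10-O2 drops to a single bond, and O5-C10 rises to a double bond. We have one saddle point for all this, and it and the minima on both sides are optimised at B3LYP-D3(BJ)/def2-SVP; every other level is a single point on those geometries.

How high is the barrier at each of these levels? How far does each number stand from that of the geometry's own level? And what of the reaction energy? Energies are given in electronic energy at B3LYP-D3(BJ)/def2-SVP in the gas phase and a barrier is counted from the separated molecules, unless something else is named.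

We take the levels by name, one functional after another, and within a functional one basis set after another, and we ask for the shifts before any barrier. To begin, with B3LYP-D3(BJ)/def2-SVP as the reference, B3LYP/6-31G(d)//B3LYP-D3(BJ)/def2-SVP gives a barrier, counted from the separated molecules, that is 2.8 kcal/mol higher, in electronic energy in the gas phase. Keeping that basis set, with B3LYP-D3(BJ)/def2-SVP as the reference, B3LYP-D3(BJ)/6-31G(d)//B3LYP-D3(BJ)/def2-SVP gives a barrier, counted from the separated molecules, that is 1.6 kcal/mol lower, in electronic energy in the gas phase. Turning to another basis set, with B3LYP-D3(BJ)/def2-SVP as the reference, B3LYP-D3(BJ)/def2-TZVP//B3LYP-D3(BJ)/def2-SVP gives a barrier, counted from the separated molecules, that is 2.4 kcal/mol higher, in electronic energy in the gas phase. With another functional on the geometry's own basis set, with B3LYP-D3(BJ)/def2-SVP as the reference, PBE0-D3(BJ)/def2-SVP//B3LYP-D3(BJ)/def2-SVP gives a barrier, counted from the separated molecules, that is 3.6 kcal/mol higher, in electronic energy in the gas phase. For the remaining level, with B3LYP-D3(BJ)/def2-SVP as the reference, ωB97X-D/def2-TZVP//B3LYP-D3(BJ)/def2-SVP gives a barrier, counted from the separated molecules, that is 12.1 kcal/mol higher, in electronic energy in the gas phase.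

Set out as barriers in the same order, the barrier in electronic energy above the separated molecules in the gas phase, always with the saddle point and the minima on both sides as optimised at B3LYP-D3(BJ)/def2-SVP, comes to 4.2 kcal/mol at B3LYP-D3(BJ)/def2-SVP, 7.0 kcal/mol at B3LYP/6-31G(d), 2.6 kcal/mol at B3LYP-D3(BJ)/6-31G(d), 6.6 kcal/mol at B3LYP-D3(BJ)/def2-TZVP, 7.8 kcal/mol at PBE0-D3(BJ)/def2-SVP and 16.3 kcal/mol at ωB97X-D/def2-TZVP.

What about the energy between the two sides of the step? Here the calculation yields a reaction energy of -54.6 kcal/mol at B3LYP-D3(BJ)/def2-SVP in the gas phase, in electronic energy, between the separate, relaxed molecules of the two sides. Beside it stand a reaction energy of -53.0 kcal/mol at B3LYP/6-31G(d)//B3LYP-D3(BJ)/def2-SVP in the gas phase, in electronic energy, between the separate, relaxed molecules of the two sides and a reaction energy of -53.1 kcal/mol at B3LYP-D3(BJ)/6-31G(d)//B3LYP-D3(BJ)/def2-SVP in the gas phase, in electronic energy, between the separate, relaxed molecules of the two sides. Then come a reaction energy of -51.0 kcal/mol at B3LYP-D3(BJ)/def2-TZVP//B3LYP-D3(BJ)/def2-SVP in the gas phase, in electronic energy, between the separate, relaxed molecules of the two sides and a reaction energy of -59.8 kcal/mol at PBE0-D3(BJ)/def2-SVP//B3LYP-D3(BJ)/def2-SVP in the gas phase, in electronic energy, between the separate, relaxed molecules of the two sides. The remaining level gives a reaction energy of -56.5 kcal/mol at ωB97X-D/def2-TZVP//B3LYP-D3(BJ)/def2-SVP in the gas phase, in electronic energy, between the separate, relaxed molecules of the two sides.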